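What changes at the reacting atoms in `CC[C:2](=[O:3])[SiH3:6]>>CC[C:2][O:3][SiH3:6]`?

Start with the left side, `CC[C:2](=[O:3])[SiH3:6]`: C2 carries an ethyl group through its methylene carbon, a double bond to O3, and a silyl group, whose silicon Si6 bears three hydrogens. As drawn, from left to right, this step is a 1,2-shift of silicon from carbon to oxygen in an acylsilane. On the right stands `CC[C:2][O:3][SiH3:6]`, a carbene with a silyloxy group on its divalent carbon. C2 is drawn there with two neighbours, the ethyl group and O3, and it bears no hydrogen. O3 lies between C2 and Si6. Si6-O3 is the new bond, and Si6-C2 is lost. C2-O3 drops to a single bond. Neither molecule is drawn with a formal charge, and neither holds a ring.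

Both levels are run on one set of geometries, from B3LYP-D3(BJ)/def2-SVP; reaction energies are differences between the reactant and the product, each at its lowest located minimum; all energies are electronic energies in the gas phase. This step's reaction energy is 27.6 kcal/mol at M06-2X/def2-TZVP and 28.2 kcal/mol at ωB97M-V/def2-TZVP, a shift of +0.6 kcal/mol. For this class (105 counted steps), the same change of level shifts the reaction energy by +0.6 kcal/mol in the median, by +0.3 kcal/mol to +0.8 kcal/mol in eight of ten; this step is among those counted and lies inside that span. For a further step of this class, the estimate of the reaction energy at ωB97M-V/def2-TZVP is the value at M06-2X/def2-TZVP plus 0.6 kcal/mol, usually to within 0.3 kcal/mol, that span's farthest reach from its median; what the margin covers is the shift's spread among the counted steps, not the error of either level. Worked on this step, 27.6 kcal/mol plus 0.6 kcal/mol makes 28.2 kcal/mol: the value at ωB97M-V/def2-TZVP, to the tenth.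

How often such an estimate holds was counted on some computed cases of the class; for further cases it may hold less often.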